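Which bonds does the step below make, and how is its reaction energy corrected between two kinds of energy?

In `[CH2:9]=[O+:5][O-:7].O=C1CCC[CH:2]=[C:4]1F>>O=C1CCC[C@@H:2]2[O:7][O:5][CH2:9][C@:4]12F`, a fluorine atom sits on the alkene carbon C4, next to the ketone carbonyl, and the other alkene carbon, C2, carries one hydrogen.

As drawn, from left to right, this step is a 1,3-dipolar cycloaddition of a carbonyl oxide to an alkene.

The carbonyl oxide `[CH2:9]=[O+:5][O-:7]` is a chain of three atoms: the methylene carbon C9, the central oxygen O5 with a positive formal charge, and the terminal oxygen O7 with a negative formal charge. The alkene `O=C1CCC[CH:2]=[C:4]1F` is a six-membered cyclic ketone. Two bonds are new on the product side: C9-C4 joins the methylene carbon to the carbon that bears fluorine, and O7-C2 joins the terminal oxygen to the carbon that bears hydrogen. C9-O5 drops to a single bond, and C4-C2 drops to a single bond. The formal charges on O5 and O7 are gone. The product `O=C1CCC[C@@H:2]2[O:7][O:5][CH2:9][C@:4]12F` is one molecule with two rings: a five-membered ring holding two adjacent oxygen atoms shares one bond with the ketone ring. C2 and C4 are the two atoms common to both rings, and both are drawn as stereocentres.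

The two reaction energies told here are taken between the separate, relaxed molecules of the two sides, as the product side's energy less the reactant side's; in this class two molecules become one; the level is B3LYP-D3(BJ)/def2-SVP in the gas phase, for geometries and harmonic frequencies too; each species counts as an ideal gas at 1 atm, 298.15 K. This step's reaction energy is -62.5 kcal/mol in electronic energy and -45.1 kcal/mol in free energy: a correction of +17.4 kcal/mol. Two molecules end as one, so free motion has turned into vibration: the entropy term alone comes to +13.8 kcal/mol; the remaining +3.6 kcal/mol of the correction comes from zero-point energy and thermal enthalpy. Over all 22,021 computed steps in which two molecules become one, whatever their class, none larger than 28 non-hydrogen atoms, the corrections have their median at +18.1 kcal/mol; +16.1 kcal/mol to +19.7 kcal/mol holds four in five; for a similar step of a class not counted here: add 18.1 kcal/mol to its electronic reaction energy; margin 2.0 kcal/mol. That margin comes from the classes counted, most of them cycloadditions, and does not hold for every class: many steps that join two molecules add only about 15 kcal/mol. In this class by itself 241 steps are counted: a median correction of +17.9 kcal/mol, with four in five from +17.2 kcal/mol to +18.6 kcal/mol; this step's own correction lies inside that range. The finer rule puts the reaction energy in free energy of a further step of the class at its electronic reaction energy plus 17.9 kcal/mol, margin 0.7 kcal/mol, that range's farthest reach from its median; neither margin says how accurate a reaction energy is at this level: each measures the spread of the correction. For this step the coarser estimate is -44.4 kcal/mol, the computed value -45.1 kcal/mol: 0.7 kcal/mol away, inside the coarser rule's margin of 2.0 kcal/mol. With the class known, -62.5 kcal/mol plus 17.9 kcal/mol comes to -44.6 kcal/mol, which leaves 0.5 kcal/mol to the computed -45.1 kcal/mol, inside the class's margin of 0.7 kcal/mol; of the two the class's rule lands nearer.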